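Look at the two structures with me, and begin where the forecaster began. The forecaster thought at once of a cycloaddition that would close a ring from a fluorinated diene and an alkene. Which atoms take part? Partner A is `[CH2:1]=[CH:2][C:4](=[CH2:6])F`, which bears C1, C2, C4 and C6, and partner B is `CO/[CH:8]=[CH:9]/C=O`, which bears C8 and C9. Read the labelled reaction, `F[C:4]([CH:2]=[CH2:1])=[CH2:6].CO/[CH:8]=[CH:9]/C=O>>CO[C@@H:8]1[CH2:1][CH:2]=[C:4](F)[CH2:6][C@H:9]1C=O`, and you can follow the drawing yourself. C1-C8 forms and C6-C9 forms. C2-C4 rises to a double bond. C1-C2, C4-C6 and C8-C9 each drop to a single bond. The product `CO[C@@H:8]1[CH2:1][CH:2]=[C:4](F)[CH2:6][C@H:9]1C=O` is a ring of six atoms as drawn, with the fluorine on C4, the methoxy group on C8 and the aldehyde group on C9.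

How high did the forecaster think the climb would be? The forecaster reasoned that the methoxy group on C8 would push electron density into the double bond while the aldehyde group on C9 would pull it out. It reasoned that this push should blunt the pull of the aldehyde, so that the alkene would react less readily than a plain enal. The forecaster judged that the fluorine on an inner carbon of the diene would donate only weakly. It concluded that the two molecules would be poorly matched electronically, and that the barrier should lie somewhat above that of a simple diene with a simple enal.

What about the two new bonds? The forecaster argued that the aldehyde would still polarise the alkene, so that the bond to the carbon beta to the carbonyl group should be the shorter of the two. It expected the bond at the carbon that bears the aldehyde to be the longer one. The forecaster thought that the methoxy group would not reverse this ordering. And the place of the saddle point? The forecaster pictured both new bonds as still long but the ring as clearly closing, and it concluded that the transition state would be central.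

Now to the calculation, geometry first. The reacting atoms form a ring of six atoms at the transition state, endo and with the aldehyde group s-cis to the C8-C9 double bond, and the path runs in one stage. The optimised saddle point has C1-C8 at 2.09 Å at the transition state. On this distance, the forecast of 2.18 Å for C1-C8 was 0.09 Å too long, which counts as a hit. Turn to the other new bond, and you find C6-C9 at 2.35 Å. The forecast of 2.35 Å for C6-C9 was exactly right, which counts as a hit. The vibration that carries the system over the top appears as a single imaginary frequency of 507i cm-1.

What does the climb cost? You need a convention here: the level is ωB97M-V/def2-TZVP//B3LYP-D3(BJ)/def2-SVP in the gas phase and the energies are given in electronic energy, unless something else is named; a barrier is counted from the separated molecules. Splitting the climb into parts at the level of the geometry, the 23.3 kcal/mol of electronic energy to distort partner A, the 16.6 kcal/mol of electronic energy to distort partner B and the electronic interaction energy of -21.5 kcal/mol between them add up to the barrier of 18.4 kcal/mol in electronic energy above the separated molecules at B3LYP-D3(BJ)/def2-SVP in the gas phase. With the more refined energy the calculation finds a barrier in electronic energy above the separated molecules at ωB97M-V/def2-TZVP//B3LYP-D3(BJ)/def2-SVP in the gas phase that comes to 24.9 kcal/mol. Where the height is concerned, the blind forecast of 21.0 kcal/mol for the barrier in electronic energy above the separated molecules at ωB97M-V/def2-TZVP//B3LYP-D3(BJ)/def2-SVP in the gas phase was 3.9 kcal/mol too low. On the far side of the saddle point stands a reaction energy in electronic energy between the separate, relaxed molecules of the two sides at ωB97M-V/def2-TZVP//B3LYP-D3(BJ)/def2-SVP in the gas phase that comes to -38.0 kcal/mol.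

How far have the bonds come at the top? A word on definitions before you read on: charges are IAO charges and bond orders are Wiberg bond orders in the IAO basis, at B3LYP-D3(BJ)/def2-SVP. Bond by bond, C1-C8 has covered 45% of the way to its product bond order at the transition state, and C6-C9 has covered 31% of the way to its product bond order. On average the two forming bonds stand at 38% of their change in bond order. As to the place of the saddle point on the path, the blind forecast that the transition state would be central does not hold: the saddle point is early.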